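In `C/[N+:3]([CH2-:4])=[CH:6]/C#N.NC(=O)[CH:1]=[CH2:7]>>C[N:3]1[CH2:4][C@@H:1](C(N)=O)[CH2:7][C@@H:6]1C#N`, a cyano group sits on C6, a methyl group on N3 and a primary amide group on C1. As drawn, from left to right, this step is a 1,3-dipolar cycloaddition of an azomethine ylide to an alkene. The ylide is a chain of three atoms, C4, N3 and C6. N3 carries the formal positive charge and the methyl group, and it stands doubly bonded to C6. C4 is a methylene end with the formal negative charge, and C6 bears one hydrogen beside its cyano group. The alkene is acrylamide, with C1 and C7 as its two doubly bonded carbons: C1 bears one hydrogen and the amide group, and C7 is an unsubstituted methylene end. The carbonyl carbon of the amide is joined directly to C1 and the cyano carbon directly to C6, so each of these groups stands on a reacting atom. C4 and C7 bear two hydrogens each and no other group. Two bonds form in this step. C6-C7 joins the cyano-bearing end of the ylide to the methylene end of the alkene. C4-C1 joins the methylene end of the ylide to the amide-bearing carbon of the alkene. C7-C1 and N3-C6 each drop to a single bond. The new bonds close a five-membered ring of N3, C4, C1, C7 and C6, with no formal charge on N3 or C4. C7 stands between the two substituted ring carbons, and C1 and C6 are stereocentres as drawn. The saddle point of the step has the shape endo, with the amide carbonyl group s-cis to the reacting C7-C1 double bond. Electronic energies in the gas phase, barriers from the complex of the two partners; both levels on geometries from B3LYP-D3(BJ)/def2-SVP. The two molecules first bind to a complex that lies 12.1 kcal/mol below them at B3LYP-D3(BJ)/def2-SVP; the saddle point lies above that complex and 8.6 kcal/mol below the separated molecules: hence the barriers here count from the complex. Keep basis-set superposition in mind: with a double-zeta basis, partners that sit close use each other's basis functions, so the complex and the saddle point both come out a few kcal/mol too low relative to the separated molecules. From B3LYP-D3(BJ)/def2-SVP to B3LYP-D3(BJ)/def2-TZVP this step's barrier goes from 3.5 kcal/mol to 4.6 kcal/mol: by +1.1 kcal/mol. That move has a median of +1.4 kcal/mol in its class (308 steps computed alike) and runs from +0.8 kcal/mol to +1.9 kcal/mol in eight of ten: this step lies inside that span. What to allow for on a next step of this class computed alike: 0.6 kcal/mol around the barrier at B3LYP-D3(BJ)/def2-SVP with the class's median added, as in eight of ten or more of these steps. On this step itself 3.5 kcal/mol with the median added gives 4.9 kcal/mol, 0.3 kcal/mol from the 4.6 kcal/mol at B3LYP-D3(BJ)/def2-TZVP: within that allowance; without the median added the miss is 1.1 kcal/mol; this step is itself among the 308 steps counted.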